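How high is the barrier of this step, `N#C[C:1]1=[C:7](c2c(F)c(F)c(F)c(F)c2F)[C@@H:9]2O[C@H:5]1[CH:6]=[CH:2]2>>N#C[C:1]#[C:7]c1c(F)c(F)c(F)c(F)c1F.o1[cH:9][cH:2][cH:6][cH:5]1`, and how far does that barrier differ from one setting of the calculation to another?

Two bonds have to break, C9-C7 and C5-C1. No bond has to form between atoms that were unconnected in the reactant. Everything else is a change of order along bonds that already exist, so the structures are worth reading atom by atom.

The reactant, `N#C[C:1]1=[C:7](c2c(F)c(F)c(F)c(F)c2F)[C@H:9]2[CH:2]=[CH:6][C@@H:5]1O2`, is a bicycle: a six-membered carbon ring, running C1, C7, C9, C2, C6, C5, with an oxygen bridging C9 and C5. The ring holds two double bonds, C1-C7 and C2-C6, and the bridgehead carbons C9 and C5 link them. C1 carries the cyano group and C7 carries the pentafluorophenyl ring, while C9 and C5 each carry one hydrogen and the oxygen.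

With C9-C7 and C5-C1 broken, the pair C1 and C7 leaves the ring with both substituents still in place. Each of these two carbons has given up a ring neighbour, and C1-C7 rises to a triple bond. That fragment is the alkyne `N#CC#Cc1c(F)c(F)c(F)c(F)c1F`, with the cyano group at one end and the pentafluorophenyl ring at the other.

The remaining atoms, C9, C2, C6, C5 and the oxygen, were already joined in a five-membered ring, and they stay joined. C2-C6 drops to a single bond, and C9-C2 and C6-C5 each rise to a double bond. That fragment is furan, `[cH:6]1[cH:2][cH:9]o[cH:5]1`, with its oxygen between C9 and C5, just as in the bridge of the reactant.

One molecule goes in and two come out, and every carbon of the six-membered ring takes part in a bond change. The structures tell us which bonds change, and the height of the climb has to come from the calculation.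

No structure was relaxed in a solvent: each number there rests on single points at the gas-phase geometries and is set against the gas phase; energies are electronic, at B3LYP-D3(BJ)/def2-SVP, the barrier counted from the minimum at the reactant end of the path; 0.5 kcal/mol or less counts as about the same.

For this step the calculation gives a barrier of 31.3 kcal/mol in the gas phase.

Acetonitrile lowers the barrier by 0.1 kcal/mol in the conductor-like model and raises it by 0.5 kcal/mol in SMD: both count as about the same as in the gas phase.

Toluene leaves the barrier unchanged to the tenth of a kcal/mol in the conductor-like model and raises it by 0.5 kcal/mol in SMD: both count as about the same as in the gas phase.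

Between the two solvents in the conductor-like model the barrier differs by 0.1 kcal/mol, which counts as about the same.

By charge is meant the IAO charge.

The labelled atoms are the ring carbons C1, C7, C9, C2, C6 and C5 of the reactant as drawn: C9-C7 and C5-C1 break, C9-C2 and C6-C5 rise to double bonds, C1-C7 rises to a triple bond, and C2-C6 drops to a single bond.

At the transition state the labelled atoms bear about as much charge, signs aside, as at the reactant end of the path.

Of every 100 steps computed alike whose labelled atoms bear about as much charge, signs aside, at the transition state, acetonitrile in the conductor-like model lowers the barrier in 46, leaves it about the same in 36 and raises it in 18: this step is one of the 36 with about the same barrier; in SMD acetonitrile leaves this step's barrier about the same. B3LYP-D3(BJ)/def2-SVP puts this step's gas-phase barrier too low: on the same geometries ωB97M-V/def2-TZVP gives 38.8 kcal/mol.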